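In `CC(C)C[C:9](=[O:6])[SiH:7](C)C>>CC(C)C[C:9][O:6][SiH:7](C)C`, Si7-O6 forms and Si7-C9 breaks. As drawn, from left to right, this step is a 1,2-shift of silicon from carbon to oxygen in an acylsilane. The reactant, `CC(C)C[C:9](=[O:6])[SiH:7](C)C`, is an acylsilane whose carbonyl group joins C9 to O6. Besides O6, C9 carries Si7 and the methylene carbon of an isobutyl group. Si7 bears one hydrogen and two methyl groups. O6 has C9 as its sole neighbour. In the product, `CC(C)C[C:9][O:6][SiH:7](C)C`, O6 stands between C9 and Si7. C9-O6 drops to a single bond. C9 has two neighbours there, O6 and the methylene carbon, and carries no hydrogen. The product is a siloxycarbene with a divalent, uncharged carbon at C9. Every barrier is taken from the reactant at its lowest located minimum; the barriers told here are electronic energies, all at B3LYP-D3(BJ)/def2-SVP; every structure stays as optimised in the gas phase; a solvent model changes the energy alone. For this step a barrier of 37.3 kcal/mol in the gas phase stands beside one of 38.8 kcal/mol in a conductor-like polarizable continuum model of acetonitrile, and the shift is +1.5 kcal/mol. With 105 steps of this class counted, eight of ten shifts lie from +0.2 kcal/mol to +1.7 kcal/mol, around a median of +1.0 kcal/mol; this step is one of the counted; it lies within that span. As for a further step of this class, the barrier in the gas phase plus 1.0 kcal/mol serves as the estimate of the one in the conductor-like model of acetonitrile; the margin on that is 0.8 kcal/mol, the farthest that the span runs from its median; the margin tells how well the one medium's barrier can stand in for the other's, nothing on the continuum model's accuracy; at 0.8 kcal/mol the margin is over half of the median's 1.0 kcal/mol: the rule says which way the barrier shifts rather than how far. For the step at hand, 37.3 kcal/mol plus 1.0 kcal/mol gives 38.3 kcal/mol; in the conductor-like model of acetonitrile the calculation finds 38.8 kcal/mol; the two lie 0.5 kcal/mol apart, inside the margin; had nothing been added, 1.5 kcal/mol would lie between the two. This step's gas-phase barrier is better taken from ωB97M-V/def2-TZVP, which on the same geometries gives 30.2 kcal/mol.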